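`[c:1]1cc(cc(OC)c1N(C(c1c(cco1)C)=O)C[CH:3]=[CH2:5])N1C(=O)c2ccccc2C1=O`

A: The bonds to settle are C3-C1 and C5-C3, in this step: `[c:1]1cc(cc(OC)c1N(C(c1c(cco1)C)=O)C[CH:3]=[CH2:5])N1C(=O)c2ccccc2C1=O>>c1(OC)c2[c:1]([C@H:3](CN2C(=O)c2c(C)cco2)[CH2:5])cc(c1)N1C(c2c(C1=O)cccc2)=O`.

B: What changes at each?

A: C3-C1 forms, between the aryl radical carbon C1 and the inner alkene carbon C3. C5-C3 becomes single, and in the product C5 is a methylene end carrying the radical. No bond breaks as drawn.

B: Name the class.

A: Read left to right, the step is a five-membered ring closure by an aryl radical on an allyl group.

B: What sits around the reacting atoms?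

A: One ring neighbour of C1 carries the amide nitrogen, and that nitrogen carries the allyl group through its methylene, so the tether runs from the ring to C3. The other neighbour of C1 is a ring carbon with hydrogen. The methoxy group stands on the ring carbon beyond the nitrogen-bearing one, and the phthalimide nitrogen on the ring carbon next to that hydrogen-bearing neighbour. The amide carbonyl joins a methylfuran ring. C5 bears only hydrogens.

B: How far apart are C3 and C1 at the saddle?

A: The optimised structures have a C3-C1 length of 2.33 Å at the transition state and a C3-C1 distance of 1.53 Å at the product end of the path.

B: And C5-C3?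

A: The calculation yields C5-C3 of length 1.32 Å at the start of the path, a C5-C3 distance of 1.34 Å at the saddle and a C5-C3 distance of 1.49 Å at the product end.

B: Now the energy. How high is the climb?

A: For the energies, the measure is gas-phase electronic energy, from the minimum at the start of the path. Energies and coordinates rest on OrbMol v2, a neural network potential. This step has a 5.1 kcal/mol barrier. A single initial conformer underlies the barrier.

B: And where does it finish?

A: For the whole step, the computation gives a reaction energy that comes to -32.8 kcal/mol from one end of the path to the other. The potential approximates ωB97M-V/def2-TZVPD.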